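`COC[C@@H:6]1[CH:1]=[CH:4][CH2:9][O:2][S@:8]1=O>>COC/[CH:6]=[CH:1]/[CH:4]=[CH2:9].O=[S:8]=[O:2]`

`O=[S@@:8]1[O:2][CH2:9][CH:4]=[CH:1][C@H:6]1c1cccc(Cl)c1>>O=[S:8]=[O:2].Clc1cccc(/[CH:6]=[CH:1]/[CH:4]=[CH2:9])c1`

The two reactions shown share their class: either one, taken from left to right as drawn, is a retro-hetero-Diels-Alder loss of sulfur dioxide from a sultine to a diene.

The single change between the two structures is the group on C6: methoxymethyl in the methoxymethyl member, 3-chlorophenyl in the 3-chlorophenyl member. On the left-hand side of each reaction stands one molecule, a six-membered ring of C6, C1, C4, C9, O2 and S8, with a double bond between C1 and C4 and a second oxygen doubly bonded to S8 outside the ring. On the right-hand side stand two molecules: an open-chain diene running C6, C1, C4, C9, and sulfur dioxide, made of S8, O2 and that second oxygen. The changes are the same in both members. C6-S8 breaks and C9-O2 breaks, and no new bond joins atoms that were apart on the left. C6-C1 rises to a double bond, C4-C9 rises to a double bond, O2-S8 rises to a double bond, and C1-C4 drops to a single bond. On the left, the varied group sits on a ring carbon bonded to S8, directly on an atom whose bonds change. On the right, it sits on C6 at one end of the diene, with C9 as the methylene end at the other.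

A reaction energy is, for both members, the difference between the separate, relaxed molecules of the two sides, left-hand side subtracted from right-hand side; which member has the lower, that is the more negative, reaction energy is said only for differences above 1.0 kcal/mol; the four reaction energies are electronic energies, computed for the gas phase; the same structures, those optimised at B3LYP-D3(BJ)/def2-SVP, are used at both levels.

The methoxymethyl member's reaction energy at M06-2X/def2-TZVP amounts to 10.8 kcal/mol, the 3-chlorophenyl member's to 7.7 kcal/mol; the 3-chlorophenyl member's reaction energy is the lower of the two, by 3.1 kcal/mol.

At ωB97M-V/def2-TZVP the methoxymethyl member shows a reaction energy of 8.7 kcal/mol, the 3-chlorophenyl member one of 6.3 kcal/mol: the 3-chlorophenyl member is lower in reaction energy by 2.4 kcal/mol.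

Run the 3-chlorophenyl member's reaction forwards and the methoxymethyl member's backwards, on paper: the energy of that exchange is the 3-chlorophenyl member's reaction energy less the methoxymethyl member's.

From M06-2X/def2-TZVP to ωB97M-V/def2-TZVP, -2.1 kcal/mol is the shift of the methoxymethyl member's reaction energy and -1.4 kcal/mol that of the 3-chlorophenyl member's; the difference was -3.1 kcal/mol and becomes -2.4 kcal/mol: a change of 0.7 kcal/mol.

The count for this class covers 240 pairs built from 221 reactions: this change of level shifts a reaction energy by 1.9 kcal/mol and the difference within a pair by 0.2 kcal/mol, median sizes; in eight pairs out of ten the difference changes by at most 0.7 kcal/mol; for the 108 pairs that can be ranked at M06-2X/def2-TZVP, the ranking at ωB97M-V/def2-TZVP is the same in 101, reversed in none and too close to call in 7; this pair is part of that count.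

If the pair is a new one of this class, the difference at M06-2X/def2-TZVP is kept as the estimate at ωB97M-V/def2-TZVP, with 0.7 kcal/mol either way covering eight cases out of ten; in 101 of the 108 ranked pairs the lower member stays the same; for a single reaction energy the median shift is 1.9 kcal/mol, two times the difference's 0.2 kcal/mol or more; what is measured is the change of level, not the error of either level.

This pair's own difference changes by 0.7 kcal/mol between the two settings, within the rule's 0.7 kcal/mol; the ranking is the same both times: the 3-chlorophenyl member lies lower at M06-2X/def2-TZVP and at ωB97M-V/def2-TZVP.

How often such an estimate holds was counted on some computed cases of the class; for further cases it may hold less often.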